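`CC[N:6]=[N+:8]=[N-:3].N#C[C:9](C#N)=[CH2:5]>>CC[N:6]1[N:8]=[N:3][C:9](C#N)(C#N)[CH2:5]1`

`Fc1ccc([N:6]=[N+:8]=[N-:3])cc1.N#C[C:9](C#N)=[CH2:5]>>N#C[C:9]1(C#N)[N:3]=[N:8][N:6](c2ccc(F)cc2)[CH2:5]1`

One class holds both reactions shown: taken from left to right as drawn, either one is a 1,3-dipolar cycloaddition of an azide to an alkene.

Both the ethyl member and the 4-fluorophenyl member have two separate molecules on the left-hand side: an organic azide and one alkene, the same in each. The azide is an unbranched chain of three nitrogen atoms, N6, N8 and N3, drawn with the double bonds N6-N8 and N8-N3, a formal positive charge on the middle atom N8 and a formal negative charge on the terminal atom N3. The alkene has the double bond C5-C9; C5 is a methylene end and C9 carries two cyano groups. The right-hand side of each member is one uncharged molecule with a ring of five atoms, in the sequence N6, N8, N3, C9, C5. Two bonds are new there, N6-C5 and N3-C9, and they close that ring. No bond between any two atoms is gone in the drawing: N6-N8 drops to a single bond, C5-C9 drops to a single bond, and the two formal charges are gone. The one group that is changed is the substituent on N6, an atom whose bonds change, and it stands there on both sides. In the ethyl member it is an ethyl group, bonded to N6 through its methylene carbon. In the 4-fluorophenyl member it is a benzene ring bonded to N6 through one ring carbon, with the fluorine atom on the ring carbon para to that one.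

Gas phase and electronic energy are common to the four reaction energies; the structures of reactants and products were optimised once, at B3LYP-D3(BJ)/def2-SVP, and both levels use them; which member has the lower, that is the more negative, reaction energy is said only for differences above 1.0 kcal/mol; one definition serves both members: right-hand side less left-hand side, taken between the separate, relaxed molecules of the two sides. The reaction energies at M06-2X/def2-TZVP are -19.0 kcal/mol (the ethyl member) and -16.5 kcal/mol (the 4-fluorophenyl member); the difference comes to 2.5 kcal/mol, and the lower value belongs to the ethyl member. At ωB97M-V/def2-TZVP the reaction energy of the ethyl member is -22.7 kcal/mol and that of the 4-fluorophenyl member -20.2 kcal/mol, so that the ethyl member lies 2.5 kcal/mol lower. Subtracting the ethyl member's reaction energy from the 4-fluorophenyl member's gives the energy of a formal exchange: the 4-fluorophenyl member's reaction forwards, the ethyl member's backwards. The step from M06-2X/def2-TZVP to ωB97M-V/def2-TZVP changes the reaction energy of the ethyl member by -3.7 kcal/mol and that of the 4-fluorophenyl member by -3.7 kcal/mol; the difference is +2.5 kcal/mol both times: unchanged to the tenth. For 837 counted pairs from 758 reactions of the class, by size, reaction energies shift by 3.3 kcal/mol in the median and differences change by 0.2 kcal/mol; eight in ten differences change by no more than 0.4 kcal/mol; ranking is possible at M06-2X/def2-TZVP for 538 pairs: at ωB97M-V/def2-TZVP the ranking comes out the same in 514, opposite in none, too close to call in 24; this pair was itself counted for the class. For a pair of the class that was not counted, carry the difference at M06-2X/def2-TZVP over unchanged; eight times out of ten the difference at ωB97M-V/def2-TZVP lies within 0.4 kcal/mol of that; the lower member stays the lower in 514 of 538 pairs that can be ranked; for a single reaction energy the median shift is 3.3 kcal/mol: at least twice a difference's 0.2 kcal/mol; the accuracy of either level is not what these counts test. In this pair the difference is the same to the tenth at both settings, within the rule's 0.4 kcal/mol; and the ethyl member keeps the lower reaction energy from M06-2X/def2-TZVP to ωB97M-V/def2-TZVP.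

How often such an estimate holds was counted on some computed cases of the class; for further cases it may hold less often.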